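Which bonds have to be made and which broken when you read this step, `CC(=O)c1ccc([C:4]#[N+:1][N-:5]/[CH:7]=[CH:3]/C)cc1>>CC(=O)c1ccc([C:4]2=[N:1][N:5]=[CH:7][C@H:3]2C)cc1`? The step drawn here, read from left to right, is a 1,5-electrocyclisation of an N-vinyl nitrile imine.

Take the left side. You have an open chain of five atoms. C4 carries a phenyl ring with an acetyl group para to it, and C4 is triple-bonded to N1. N1 bears a formal plus charge and is bonded to N5, which bears a formal minus charge. N5 is bonded to C7, a carbon with one hydrogen, and C7 is double-bonded to C3. C3 carries one hydrogen and a methyl group, and the double bond is drawn trans, with N5 and the methyl group on opposite sides.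

What do you find on the right? A neutral molecule with a five-membered ring, made up of C4, N1, N5, C7 and C3. N1 and N5 carry no formal charge there.

Which bond is new? C4-C3 forms. It joins the two ends of the chain, so the ring closes. Is any bond gone outright? In the drawing, none is. C7-C3 drops to a single bond, and N5-C7 rises to a double bond. C4-N1, triple on the left, is a double bond on the right.

And what sits at C3 in the product? It has four different partners: C4, C7, the methyl group and a hydrogen. That makes C3 a stereocentre, and the drawing gives it one configuration.

By reaction energy is meant the difference between the reactant and the product, each at its lowest located minimum; the energies are electronic, in the gas phase; one set of geometries, optimised at B3LYP-D3(BJ)/def2-SVP, serves both levels. This step's reaction energy reads -32.0 kcal/mol at B3LYP/def2-SVP and -35.7 kcal/mol at B3LYP-D3(BJ)/def2-SVP; the shift is -3.7 kcal/mol. Over 153 counted steps of this class, the same change of level shifts the reaction energy by -1.8 kcal/mol in the median, by -2.5 kcal/mol to -0.8 kcal/mol in eight of ten; this step is among those counted and lies under that span. For a further step in this class, the reaction energy at B3LYP-D3(BJ)/def2-SVP is estimated as the one at B3LYP/def2-SVP less 1.8 kcal/mol, with a margin of 1.0 kcal/mol, as far as that span reaches from the median; it is the shift's spread that the margin measures: how near either level comes to the true value is another matter; 1.0 kcal/mol of margin on a median of 1.8 kcal/mol is more than half: what carries to a further step is the direction of the shift more than its size. Applied to this step, the rule turns -32.0 kcal/mol into -33.8 kcal/mol (less 1.8 kcal/mol); the calculation at B3LYP-D3(BJ)/def2-SVP has -35.7 kcal/mol; the difference, 1.9 kcal/mol, is outside the margin; taken over unchanged, the value at B3LYP/def2-SVP would lie 3.7 kcal/mol from the one at B3LYP-D3(BJ)/def2-SVP. B3LYP-D3(BJ)/def2-SVP puts this step's reaction energy too high: on the same geometries ωB97M-V/def2-TZVP gives -49.4 kcal/mol.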